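`C/[N:1]=[CH:5]/[C:8](F)=[CH:6]\[O:2][SiH:9](C)C>>C[N:1](/[CH:5]=[C:8](/F)[CH:6]=[O:2])[SiH:9](C)C`

`C/[N:1]=[CH:5]/[C:8](C)=[CH:6]\[O:2][SiH:9](C)C>>C[N:1](/[CH:5]=[C:8](/C)[CH:6]=[O:2])[SiH:9](C)C`

As drawn, from left to right, either reaction is a 1,5-shift of a silyl group from oxygen to nitrogen.

Both the fluoro member and the methyl member keep the same backbone: an open chain of five atoms running N1, C5, C8, C6, O2. N1 carries a methyl group and is double-bonded to C5, C5 is single-bonded to C8, C8 is double-bonded to C6, and C6 is single-bonded to O2. At the oxygen end sits the silyl group, with Si9 bearing one hydrogen and two methyl groups. In both reactions the new bond N1-Si9 forms and O2-Si9 breaks. The silyl group ends up at the other end of the chain. The chain bonds change in the drawing as well: N1-C5 drops to a single bond, C5-C8 rises to a double bond, C8-C6 drops to a single bond and C6-O2 rises to a double bond. The one change between the two reactions is the group on C8: a fluorine atom in the fluoro member, a methyl group in the methyl member. C8 is the middle atom of the chain, two bonds from N1 and two from O2, and it neither gains nor loses a neighbour. Each product has an aldehyde made up of C6 and O2, and at the other end a nitrogen carrying both its methyl group and the silyl group.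

Every barrier below is an electronic energy at B3LYP-D3(BJ)/def2-SVP; no structure is optimised anew in the solvent model: the geometries are the gas-phase ones; for either member a barrier is the height above the reactant at its lowest located minimum; two barriers that lie 1.0 kcal/mol or less apart count as too close to call. In the gas phase the calculation gives 6.1 kcal/mol for the fluoro member and 4.8 kcal/mol for the methyl member; between the two lies a gap of 1.3 kcal/mol, the methyl member being the lower. The fluoro member comes to a barrier of 5.3 kcal/mol in a conductor-like polarizable continuum model of toluene, the methyl member to one of 5.2 kcal/mol; the gap, 0.1 kcal/mol, is too close to call. Going from the gas phase to the conductor-like model of toluene, the barrier of the fluoro member moves by -0.8 kcal/mol, that of the methyl member by +0.4 kcal/mol; the methyl member's barrier less the fluoro member's makes a gap of -1.3 kcal/mol before the change and of -0.1 kcal/mol after, a move of 1.2 kcal/mol. Taking the counted pairs of the class together, 64 pairs of 57 reactions, the sizes of the moves have these medians: 0.6 kcal/mol for a barrier, 0.8 kcal/mol for a gap; for eight of ten gaps the move is 1.3 kcal/mol or less; 38 of the pairs have a gap that is called in the gas phase: in the conductor-like model of toluene the order is kept in 32 of these, turned round in none and too close to call in 6; the class's count takes in this pair too. As for a further pair of this class, the gap in the gas phase carries over to the conductor-like model of toluene as it is, within 1.3 kcal/mol in eight cases of ten; a single barrier moves no further here than a gap: 0.6 kcal/mol in the median against 0.8 kcal/mol; the 1.3 kcal/mol comes from the spread of the gaps' moves and says nothing of the error of the continuum model. This pair's gap moves by 1.2 kcal/mol, within the allowance of 1.3 kcal/mol; the order of the two is called in the gas phase and too close to call in the conductor-like model of toluene.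

How often such an estimate holds was counted on some computed cases of the class; for further cases it may hold less often.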